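The bonds at stake in `c1ccc([CH:6]=[N+:8]=[N-:9])cc1.C[C:3](C)=[S:1]>>C[C:3]1(C)[N:9]=[N:8][C@H:6](c2ccccc2)[S:1]1` are C6-S1, N9-C3, C6-N8 and S1-C3. As drawn, from left to right, this step is a 1,3-dipolar cycloaddition of a diazo compound to a thiocarbonyl group. On the left stands phenyldiazomethane, `[N-:9]=[N+:8]=[CH:6]c1ccccc1`: C6 carries one hydrogen and a phenyl ring and is doubly bonded to N8, N8 bears the formal positive charge, and the terminal N9 bears the formal negative charge. Beside it stands the thiocarbonyl compound `C[C:3](C)=[S:1]`, in which C3 carries two methyl groups and a double bond to S1. On the right stands one neutral molecule, `C[C:3]1(C)[N:9]=[N:8][C@H:6](c2ccccc2)[S:1]1`, with a ring of five atoms. C6-S1 forms, joining the carbon of the diazo compound to the sulfur. N9-C3 forms, joining the terminal nitrogen to the thiocarbonyl carbon. C6-N8 drops to a single bond, and S1-C3 drops to a single bond. No pair of atoms bonded on the left is parted on the right. The formal charges of N8 and N9 are gone in the product, where these two nitrogens are joined by a double bond within the ring. C6 bears hydrogen, the phenyl ring, N8 and S1, four different substituents, and is drawn with a defined configuration; C3 bears two methyl groups, N9 and S1. A reaction energy is the difference between the separate, relaxed molecules of the two sides; all energies are electronic energies in the gas phase; the two levels differ in how the energy is computed, not in the structures: the geometries are those of B3LYP-D3(BJ)/def2-SVP. At M06-2X/def2-TZVP this step's reaction energy is -28.6 kcal/mol; at ωB97M-V/def2-TZVP it is -32.7 kcal/mol; that is a shift of -4.1 kcal/mol. For this class (71 counted steps), the same change of level shifts the reaction energy by -3.3 kcal/mol in the median, by -4.0 kcal/mol to -2.6 kcal/mol in eight of ten; among those counted, this step lies under that span. On a further step of the class, its reaction energy at M06-2X/def2-TZVP less 3.3 kcal/mol stands for the one at ωB97M-V/def2-TZVP, allowing 0.7 kcal/mol, as far as that span reaches from the median; the margin tells how well the one level can stand in for the other in this class, not how accurate either is. This step by the rule: -28.6 kcal/mol less 3.3 kcal/mol comes to -31.9 kcal/mol; at ωB97M-V/def2-TZVP the calculation gives -32.7 kcal/mol; the difference, 0.8 kcal/mol, is outside the margin.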